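Read the groups off the fluoro member as drawn: `COC(=O)[C:7]1=[CH:4]C[CH:5]=[CH:3]1.FC[CH:2]=[O:9]>>COC(=O)[C:7]1=[CH:3][C@H:5]2C[C@@H:4]1[O:9][C@@H:2]2CF`. The ring diene `COC(=O)[C:7]1=[CH:4]C[CH:5]=[CH:3]1` carries the ester group on C7, and C7 stands next to C4, one end of the diene. The other end, C5, carries a hydrogen. The aldehyde carbon C2 carries a hydrogen and a methylene carbon, and that methylene bears a fluorine atom. Two new bonds are drawn, C5-C2 and C4-O9.

What is changed in the second member? The difluoromethyl member takes the aldehyde `[O:9]=[CH:2]CC(F)F`, where the same methylene bears a difluoromethyl group. The change thus sits on the carbon next to C2, an atom that gains a bond. The ester ring is the same in both.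

What should this do to the barrier? From the structures one would expect the barrier to hang mainly on how electron-poor the carbonyl would be. The forecaster reasoned that a fluorinated group near C2 would lower the carbonyl's empty orbital. It reasoned that two fluorines would pull harder than one, and that the difluoromethyl aldehyde should be the slightly better partner. It argued that the intervening methylene would weaken that pull. The forecaster concluded that the two barriers would be about the same.

Here the level is ωB97M-V/def2-TZVP//B3LYP-D3(BJ)/def2-SVP in the gas phase, energies are told in electronic energy and a barrier is measured from the separated molecules, save where something else is named. The blind forecast that the two barriers would come out about the same does not hold: the barrier in electronic energy above the separated molecules at ωB97M-V/def2-TZVP//B3LYP-D3(BJ)/def2-SVP in the gas phase for the fluoro member, 17.7 kcal/mol, is lower than that for the difluoromethyl member, 19.2 kcal/mol. For the spacing of the two, the blind forecast of 0.7 kcal/mol for the gap between the two barriers in electronic energy above the separated molecules at ωB97M-V/def2-TZVP//B3LYP-D3(BJ)/def2-SVP in the gas phase came out 0.8 kcal/mol too small. In the calculation, the barrier in electronic energy above the separated molecules at ωB97M-V/def2-TZVP//B3LYP-D3(BJ)/def2-SVP in the gas phase of the difluoromethyl member lies 1.5 kcal/mol above that of the fluoro member.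

How far have the bonds come at the transition state? Bond orders are Wiberg bond orders in the IAO basis, at B3LYP-D3(BJ)/def2-SVP. In each member the path is the exo one, and the reacting atoms form a ring of six atoms. The bond to ask about is C5-C2, at the atom beside the change, and then C4-O9. The two members are about the same in the mean share of their change in bond order that the two forming bonds have made, the share of its change in bond order that C5-C2 has made, the share of its change in bond order that C4-O9 has made and the synchronicity, all at the transition state.

And the place of the saddle point along the path? The transition state is central in both members.

Where does each step end? As drawn, C3-C7 rises to a double bond. C5-C3 drops to a single bond, and so does C7-C4. C2-O9 drops to a single bond as well. The reaction energy in electronic energy between the separate, relaxed molecules of the two sides at ωB97M-V/def2-TZVP//B3LYP-D3(BJ)/def2-SVP in the gas phase for the fluoro member, -14.5 kcal/mol, and that for the difluoromethyl member, -14.2 kcal/mol, are about the same.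

One question remains: what do the two barriers look like at the geometry's own level? The barrier in electronic energy above the separated molecules at B3LYP-D3(BJ)/def2-SVP in the gas phase for the difluoromethyl member, 16.1 kcal/mol, is higher than that for the fluoro member, 13.7 kcal/mol.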